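Question: for the rearrangement `FC(F)[C:9]([S:1][CH2:8][CH:2]=[CH2:3])=[CH2:6]>>FC(F)[C:9](=[S:1])[CH2:6][CH2:3][CH:2]=[CH2:8]` through a boat-shaped ring of six reacting atoms, how high is the barrier, how long are the two partial bonds at the transition state, and where along the path does that transition state lie?

The forecaster pictured a cyclic shift in which a vinyl fragment and an allyl fragment exchange partners through sulfur. The drawn structures show the pattern. In the reactant `FC(F)[C:9]([S:1][CH2:8][CH:2]=[CH2:3])=[CH2:6]`, S1 joins the vinyl carbon C9 to the allyl methylene C8, and C9 also carries the difluoromethyl group. In the product `FC(F)[C:9](=[S:1])[CH2:6][CH2:3][CH:2]=[CH2:8]`, C6-C3 forms and S1-C8 breaks. C9-S1 rises to a double bond and C8-C2 rises to a double bond. C6-C9 drops to a single bond and C2-C3 drops to a single bond. The ring of reacting atoms runs through S1, C9, C6, C3, C2 and C8.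

On the barrier, the forecaster reasoned that a rearrangement of this type has a moderate intrinsic cost. It reasoned that the boat arrangement would add a penalty for eclipsing the two three-atom fragments, so the barrier should lie above that of the staggered alternative. The forecaster thought the difluoromethyl group on C9 would pull electron density from that carbon, but it expected the group to leave the barrier about where a plain allyl vinyl sulfide would have it.

On the geometry, the forecaster argued that a bond to sulfur is long and soft, so the breaking bond should be quite stretched at the transition state. It expected the forming carbon-carbon contact to be still open at that point. Both partial bonds should therefore stand beyond ordinary bonding distance.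

On the position, the forecaster judged that the trade of a carbon-carbon double bond and a carbon-sulfur single bond for a carbon-sulfur double bond and a carbon-carbon single bond would be close to thermoneutral. From that it inferred that the transition state should lie about midway along the path.

Now the calculation, beginning with geometry. The bond being made ends as C6-C3 measuring 1.55 Å at the product end of the path. The optimised saddle point has C6-C3 measuring 2.19 Å at the transition state. On this distance, the forecast of 2.25 Å for C6-C3 came out 0.06 Å too long, which counts as a hit. The bond to sulfur starts as S1-C8 measuring 1.85 Å at the reactant end of the path. In the boat-shaped ring the structure shows S1-C8 measuring 2.43 Å at the transition state. The forecast of 2.45 Å for S1-C8 came out 0.02 Å too long, which counts as a hit.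

The next question is how far the electronic reorganisation has come, and a convention is needed: by bond order is meant the Wiberg bond order in the IAO basis, by charge the IAO charge, at B3LYP-D3(BJ)/def2-SVP. The two partial bonds carry a bond order of 0.40 for C6-C3 at the transition state and a bond order of 0.40 for S1-C8. The four bonds that change only their order show a bond order of 1.40 for C9-S1, a bond order of 1.48 for C8-C2 and a bond order of 1.47 for C6-C9, and the last of them has a bond order of 1.45 for C2-C3. Expressed as progress, C6-C3 has covered 41% of the way to its product bond order, and S1-C8 has covered 58% of the way to its product bond order. On average the two forming and breaking bonds stand at 49% of their change in bond order. The same analysis yields a synchronicity of 0.83 at the transition state, and along the path the bonds change in one stage. As to where the saddle point lies, the blind forecast that the transition state would be central holds: the transition state is central.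

Energies come last, under this convention: barriers are counted from the reactant at its lowest located minimum; unless something else is named they are given in free energy (low modes after Grimme, 1 M), in the gas phase, at ωB97M-V/def2-TZVP//B3LYP-D3(BJ)/def2-SVP. The balance of the two sides is a reaction energy in free energy (low modes after Grimme, 1 M) between the separate, relaxed molecules of the two sides at ωB97M-V/def2-TZVP//B3LYP-D3(BJ)/def2-SVP in the gas phase that comes to -1.7 kcal/mol. For the climb to the boat, the calculation gives a barrier of 29.2 kcal/mol in free energy (low modes after Grimme, 1 M) above the reactant at its lowest located minimum at ωB97M-V/def2-TZVP//B3LYP-D3(BJ)/def2-SVP in the gas phase. Regarding that height, the blind forecast of 30.0 kcal/mol for the barrier in free energy (low modes after Grimme, 1 M) above the reactant at its lowest located minimum at ωB97M-V/def2-TZVP//B3LYP-D3(BJ)/def2-SVP in the gas phase came out 0.8 kcal/mol too high, which counts as a hit.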